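The groups on the manganese come first, and the whole step sits here: `COC(=O)c1cc([C@H]2OC[C:7](=[O:2])[C@@H]2Cl)oc1C.[MnH:5]<-1<-2(<-[P:1](C(C)C)(CC[NH:6]2CC[P:3]1(C(C)C)C(C)C)C(C)C)(<-[C-]#[O+])<-[C-]#[O+]>>COC(=O)c1cc([C@H]2OC[C@H:7]([O-:2])[C@@H]2Cl)oc1C.[Mn+:5]<-1<-2(<-[C-]#[O+])(<-[P:3](C(C)C)(CC[NH:6]2CC[P:1]1(C(C)C)C(C)C)C(C)C)<-[C-]#[O+]`. At the start Mn5 bears two carbon monoxide ligands and an amine pincer with two diisopropylphosphino arms. The last group on Mn5 is H5, the hydride, and the pincer nitrogen N6 carries its own hydrogen, H6. The phosphorus atoms P1 and P3 sit on the pincer arms, each with its pair of isopropyl groups.

The partner is a ketone. C7 carries O2 in a saturated ring that also holds a ring oxygen, and the carbon next to C7 carries chlorine. Another ring carbon bears a furan with a methyl group and a methyl ester. What happens here is a hydride transfer from manganese to a carbonyl carbon, which gives an ion pair. By the drawing, C7-H5 forms, and Mn5-H5 breaks. In the drawing, O2 ends up as an alkoxide oxygen and the manganese ends up with a positive charge. Both energies and geometries come from OrbMol v2 (a neural network potential).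

Some notes to self before going on, as the drawing leaves several things open. How far along is H5 at the saddle point? Does C7-O2 still look like a carbonyl there? Has O2 found H6 yet, and does H6 stay on N6? How firmly does the pincer grip the metal as the hydride departs? Does H5 part from Mn5 entirely at the end? And what does the trip cost in energy?

Walking through it now. At the start the two molecules lie together as a single complex. No bond lengths are given for the start and the end, as too few were checked.

Now the saddle point, moving hydrogen first. C7-H5 measures 1.68 Å in the transition structure, and Mn5-H5 is 1.72 Å in the transition structure. Next come the atoms around the oxygen. O2-C7 measures 1.23 Å at the saddle. O2···H6 comes to 2.02 Å at the saddle, and at the transition state N6-H6 is 1.02 Å. Then the pincer grip on the metal. At the saddle point Mn5-N6 is 2.14 Å. Mn5-P1 is 2.28 Å at the transition state, and Mn5-P3 is 2.31 Å in the transition structure.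

On to the final structure. At the end H5 still bridges to Mn5, though no bond is drawn. H6 stays on N6, and at the end it holds O2 in an ion pair, and its own move was not followed.

Energies last. OrbMol v2 was fitted to ωB97M-V/def2-TZVPD; a small network taught at this level on like steps corrected the electronic energies. The complex was taken as a singlet at all three points. Counting starts at the first minimum, with gas-phase electronic energy. The trip begins with a climb of 12.1 kcal/mol to the saddle point. The barrier is counted from one conformer and arrangement of the partners, and a lower one is not ruled out. The end lies 6.1 kcal/mol above the start. Zero-point energy is missing from the electronic energies, and a hydrogen moves in this step.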